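On seeing `[H]\N=[CH:7]/[C:5](=[C:6](O)/C=N/[H])[NH2:3]` beside `[H]/N=[CH:7]\[C:6](O)(/C=N/[H])[C-:5]=[NH2+:3]`, the forecaster thought of a shift of a carbon substituent from one end of a carbon-carbon double bond to the other. As drawn, C7 is the carbon of an imine arm and is attached to C5, which also bears the amino nitrogen N3. The neighbouring carbon C6 carries the hydroxyl group and the second imine arm. In the product C7 is attached to C6, so that C6 has four single bonds, and C5 is left with two neighbours only, C6 and N3, and is drawn with a negative formal charge next to a positive one on N3. The bond C6-C7 forms and C5-C7 breaks.

The forecaster pictured a bridged arrangement in which C7 would be partly bound to both C5 and C6. The forecaster reasoned that the reactant is a delocalised system fed by the amino and hydroxyl groups, and that the product would give this delocalisation up. To the forecaster, C5 in the product would be a divalent carbon supported only by donation from N3. The forecaster concluded that the saddle point should lie late and should look much like the product. The forecaster inferred that the new bond should already be fairly short there, while the old bond was expected to be stretched noticeably but to keep some bonding within the bridge. The forecaster argued that the amino group would ease the exposure of C5 and that the hydroxyl group would help the saturated centre at C6, but that neither would make up for the lost conjugation. A high barrier was therefore expected, of the kind the forecaster thought typical for making a stabilised carbene by migration of carbon.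

The geometry comes first. At the saddle point C5, C6 and C7 form a three-membered ring, and the C5-N3 bond lies outside it. The migrating carbon starts from a C5-C7 distance of 1.49 Å at the reactant end of the path and ends with a C6-C7 distance of 1.54 Å at the product end of the path. Between these two ends the optimised saddle point has a C6-C7 distance of 1.81 Å at the transition state. For this new bond, the forecast of 1.88 Å for C6-C7 is 0.07 Å longer than the calculated value and counts as a hit. The bond that is being given up appears with a C5-C7 distance of 1.83 Å. The forecast of 2.08 Å for C5-C7 is 0.25 Å longer than the calculated value.

How far the bonding itself has changed is a question for the bond orders, and here the charges are IAO charges and the bond orders are of Wiberg's kind, in the IAO basis, at B3LYP-D3(BJ)/def2-SVP. The bridge holds C6-C7 with a bond order of 0.54 at the transition state and C5-C7 with a bond order of 0.49. The two bonds that only change their order are found as C5-N3 with a bond order of 1.43 and C6-C5 with a bond order of 1.18. Expressed as progress, C6-C7 has covered 59% of the way to its product bond order, and C5-C7 has covered 55% of the way to its product bond order. For the pair, the two forming and breaking bonds have made 57% of their change in bond order on average. On the place of the saddle point along the path: the blind forecast that the transition state would be late does not hold: the transition state is central. The charge at the carbon that C7 leaves is 0.10 e on C5 at the reactant end of the path and -0.11 e on C5 at the transition state. The carbon that receives C7 carries 0.06 e on C6 at the reactant end of the path and 0.17 e on C6 at the transition state.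

What remains is the energy. As a convention for what comes next, the level is ωB97M-V/def2-TZVP//B3LYP-D3(BJ)/def2-SVP in the gas phase and the energies are given in electronic energy, unless something else is named; a barrier is counted from the minimum at the reactant end of the path. According to the calculation, the path has a single stage. The two minima are separated by a reaction energy in electronic energy between the minima at the two ends of the path at ωB97M-V/def2-TZVP//B3LYP-D3(BJ)/def2-SVP in the gas phase that comes to 37.7 kcal/mol. The climb to the bridged saddle point comes out as a barrier of 64.8 kcal/mol in electronic energy above the minimum at the reactant end of the path at ωB97M-V/def2-TZVP//B3LYP-D3(BJ)/def2-SVP in the gas phase. Regarding this height, the blind forecast of 58.0 kcal/mol for the barrier in electronic energy above the minimum at the reactant end of the path at ωB97M-V/def2-TZVP//B3LYP-D3(BJ)/def2-SVP in the gas phase lies 6.8 kcal/mol under the calculated value.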